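The bonds that have to be made and changed are named by the atom labels of the reaction `CC(=O)[C:7]#[N+:3][O-:6].CCN(C)[C:4]#[N:8]>>CCN(C)[c:4]1[o:6][n:3][c:7](C(C)=O)[n:8]1`. The step drawn here, read from left to right, is a 1,3-dipolar cycloaddition of a nitrile oxide to a cyano group. The molecule `CC(=O)[C:7]#[N+:3][O-:6]` is the nitrile oxide: its chain runs from O6 through N3 to C7, N3 bears a formal positive charge, O6 bears a formal negative charge, and C7 carries an acetyl group. The molecule `CCN(C)[C:4]#[N:8]` holds the cyano group, with C4 triple-bonded to N8, and C4 carries an amino nitrogen with one ethyl and one methyl group. Two bonds form: C7-N8 joins the carbon end of the nitrile oxide to the nitrogen of the cyano group, and O6-C4 joins the oxygen end to the cyano carbon. C7-N3, drawn triple in the nitrile oxide, drops to a double bond. N8-C4, drawn triple in the cyano group, drops to a double bond. In the product `CCN(C)[c:4]1[n:8][c:7](C(C)=O)[n:3][o:6]1` the atoms C4, O6, N3, C7 and N8 make up a ring of five atoms, with the acetyl group on C7 and the amino nitrogen on C4, and neither N3 nor O6 bears a formal charge. All barriers rest on electronic energies from B3LYP-D3(BJ)/def2-SVP; as its zero a barrier has the separated molecules; a solvent model enters by single points alone, on the geometries optimised in the gas phase. This step's barrier stands at 5.5 kcal/mol in the gas phase and at 8.2 kcal/mol in a conductor-like polarizable continuum model of toluene: a change of +2.7 kcal/mol. With 66 steps of this class counted, a median shift of +2.0 kcal/mol is found, and a span of +1.4 kcal/mol to +2.7 kcal/mol for eight of ten; this step belongs to those counted and lies at the upper edge of that span. With a further step of the class in view, to get the barrier in the conductor-like model of toluene, add 2.0 kcal/mol to the one in the gas phase; the margin on that is 0.7 kcal/mol, the span's greatest distance from the median; that margin is on the change of medium alone. This step's barrier by the rule is 5.5 kcal/mol plus 2.0 kcal/mol, which is 7.5 kcal/mol, and the calculation in the conductor-like model of toluene has 8.2 kcal/mol, and that leaves 0.7 kcal/mol, inside the margin; with nothing added the gap would be 2.7 kcal/mol.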